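In `CC(=O)OC[C:3](=[CH2:7])[CH2:4][O:9][S@@:5](C)=O>>CC(=O)OC[C:3]([CH2:7][S@:5](C)(=O)=[O:9])=[CH2:4]`, the bond to be made is C7-S5 and the bond to be broken is C4-O9. As drawn, from left to right, this step is a [2,3] rearrangement of an allyl sulfinate to an allyl sulfone. The reactant is an ester of methanesulfinic acid, in which O9 links S5 to the methylene carbon C4. S5 is a stereocentre, drawn with one configuration, and bears a methyl group, a doubly bonded oxygen and O9. C4 is attached to C3, and C3 carries the terminal methylene carbon C7 through a double bond. The third substituent on C3 is a methylene group that holds an acetate ester. At the saddle point the reacting atoms form a ring of five atoms. In the product, the new bond C7-S5 joins sulfur to carbon. C3-C4 rises to a double bond, C7-C3 drops to a single bond, and O9-S5 rises to a double bond. S5 now bears the methyl group, two doubly bonded oxygens and C7, and C4 is the terminal methylene carbon. Barriers from the reactant at its lowest located minimum, in electronic energy, in the gas phase, on geometries optimised at B3LYP-D3(BJ)/def2-SVP. At M06-2X/def2-TZVP this step's barrier is 37.3 kcal/mol, at ωB97M-V/def2-TZVP 35.8 kcal/mol: a move by -1.5 kcal/mol. For that change the class's median is -1.4 kcal/mol over 38 steps computed alike; eight of ten lie between -1.8 kcal/mol and -1.1 kcal/mol; this step lies inside that span. What to allow for on a next step of this class computed alike: 0.4 kcal/mol around the barrier at M06-2X/def2-TZVP with the class's median added, as in eight of ten or more of these steps. Left as it stands, this step's 37.3 kcal/mol at M06-2X/def2-TZVP lies 1.5 kcal/mol from its barrier at ωB97M-V/def2-TZVP; the sum with the median, 35.9 kcal/mol, is 0.1 kcal/mol off, within the allowance. This step does not belong to the 38 steps counted.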